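How high is the barrier of this step, and what exactly is that number counted from?

Start with the drawing: `C[C:1](=[CH2:5])[C:6](F)=[CH2:9].C1COC(C[CH:7]=[O:8])O1>>C[C:1]1=[C:6](F)[CH2:9][C@H:7](CC2OCCO2)[O:8][CH2:5]1`. In the first molecule a methyl group sits on C1 and a fluorine on C6, and these two carbons are bonded to each other. C5 and C9 are the methylene ends. In the second molecule C7 is the aldehyde carbon, double-bonded to O8. It carries a methylene group that leads to a five-membered ring with two oxygens. Two bonds form, C9-C7 and C5-O8, and they close a six-membered ring. C7-O8 drops to a single bond, C6-C1 rises to a double bond, and C9-C6 and C1-C5 each drop to a single bond.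

The step drawn here, read from left to right, is a hetero-Diels-Alder reaction of a diene with a heterodienophile.

From the structures alone, one would expect nothing here to be strongly activated. The forecaster reasoned that the aldehyde was a plain aliphatic one, so its carbonyl should be only a mild partner. The forecaster thought the diene only mildly electron-rich. The fluorine was thought to give a small polarity advantage. The forecaster assumed that a thermal step with no Lewis acid would get no help with its barrier. For the energy balance, the forecaster reasoned that giving up a carbonyl would pay less than giving up a second carbon-carbon double bond. It expected a clearly downhill step, less so than an all-carbon case. The forecaster thought the fluorine and the methyl would help stabilize the ring alkene somewhat.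

Now to the calculation. The level is ωB97M-V/def2-TZVP//B3LYP-D3(BJ)/def2-SVP in the gas phase, the energies are given in electronic energy and a barrier is counted from the separated molecules, unless something else is named. On that convention the calculation gives a barrier of 25.0 kcal/mol at ωB97M-V/def2-TZVP//B3LYP-D3(BJ)/def2-SVP in the gas phase, in electronic energy, above the separated molecules. The blind forecast of 27.0 kcal/mol for the barrier in electronic energy above the separated molecules at ωB97M-V/def2-TZVP//B3LYP-D3(BJ)/def2-SVP in the gas phase turned out 2.0 kcal/mol too high, which counts as a hit.

Now move the zero to the complex that the two partners form, the minimum at the reactant end of the path. Counted that way, the same saddle point carries a barrier of 27.1 kcal/mol at ωB97M-V/def2-TZVP//B3LYP-D3(BJ)/def2-SVP in the gas phase, in electronic energy, above the complex of the two partners. Then look at the gap between the two zeros. Counted from the complex of the two partners the barrier in electronic energy at B3LYP-D3(BJ)/def2-SVP in the gas phase is 4.6 kcal/mol higher than counted from the separated molecules. The depth of the complex is no sharp number here: in a double-zeta basis close partners borrow each other's basis functions, and that lowers both the complex and the transition state by a few kcal/mol against the separated molecules.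

Next, keep the geometries fixed and change only the method. One set of structures, the saddle point and the minima on both sides as optimised at B3LYP-D3(BJ)/def2-SVP, gives a barrier in electronic energy above the separated molecules in the gas phase of 17.9 kcal/mol at B3LYP-D3(BJ)/def2-SVP, 17.2 kcal/mol at B3LYP-D3(BJ)/6-31G(d), 16.2 kcal/mol at PBE0-D3(BJ)/def2-SVP, 26.2 kcal/mol at ωB97X-D/def2-TZVP and 25.0 kcal/mol at ωB97M-V/def2-TZVP. Go through the shifts one at a time. Set against B3LYP-D3(BJ)/def2-SVP, B3LYP-D3(BJ)/6-31G(d)//B3LYP-D3(BJ)/def2-SVP moves the barrier, counted from the separated molecules, by 0.7 kcal/mol: the two values count as about the same; both barriers are in electronic energy in the gas phase. Next, set against B3LYP-D3(BJ)/def2-SVP, PBE0-D3(BJ)/def2-SVP//B3LYP-D3(BJ)/def2-SVP lowers the barrier, counted from the separated molecules, by 1.7 kcal/mol; both barriers are in electronic energy in the gas phase. Then, set against B3LYP-D3(BJ)/def2-SVP, ωB97X-D/def2-TZVP//B3LYP-D3(BJ)/def2-SVP raises the barrier, counted from the separated molecules, by 8.3 kcal/mol; both barriers are in electronic energy in the gas phase.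

Last comes the medium. At B3LYP-D3(BJ)/def2-SVP, in electronic energy, the SMD (solvation model based on density) continuum model of toluene in place of the gas phase raises the barrier, counted from the separated molecules, by 1.1 kcal/mol. For acetonitrile, at B3LYP-D3(BJ)/def2-SVP, in electronic energy, the SMD (solvation model based on density) continuum model of acetonitrile in place of the gas phase raises the barrier, counted from the separated molecules, by 1.7 kcal/mol. With the other acetonitrile model, at B3LYP-D3(BJ)/def2-SVP, in electronic energy, a conductor-like polarizable continuum model of acetonitrile in place of the gas phase raises the barrier, counted from the separated molecules, by 1.9 kcal/mol.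

That leaves the place where the step leads. The path delivers a -24.8 kcal/mol reaction energy at ωB97M-V/def2-TZVP//B3LYP-D3(BJ)/def2-SVP in the gas phase, in electronic energy, between the minima at the two ends of the path. The same minima give a -22.9 kcal/mol reaction energy at B3LYP-D3(BJ)/def2-SVP in the gas phase, in electronic energy, between the minima at the two ends of the path. The separate molecules come to a -27.9 kcal/mol reaction energy at ωB97M-V/def2-TZVP//B3LYP-D3(BJ)/def2-SVP in the gas phase, in electronic energy, between the separate, relaxed molecules of the two sides. The blind forecast of -19.0 kcal/mol for the reaction energy in electronic energy between the separate, relaxed molecules of the two sides at ωB97M-V/def2-TZVP//B3LYP-D3(BJ)/def2-SVP in the gas phase turned out 8.9 kcal/mol too high.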